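Let us put on the board what the forecaster could see and what stayed hidden. Visible were the two drawn structures, the list of bonds that change, and the method that the energies refer to. Hidden was every number. The reactant is `C=[C:5](C)[C:4](=O)/[C:2](C)=[CH:8]/C` and the product is `C=[C:5](C)[C@@:2]1(C)[C:4](=O)[C@@H:8]1C`.

We read the drawings ourselves. In the reactant the carbonyl carbon C4 is bonded to C5 on one side and to C2 on the other. C5 bears a methyl group and a terminal methylene. C2 bears a methyl group and is doubly bonded to C8, which carries a methyl group and one hydrogen. In the product a ring of three carbons has appeared, made of C2, C4 and C8, with the carbonyl oxygen on C4. So C4-C8 forms, C2-C5 forms, and C4-C5 breaks. The double bond C2-C8 drops to a single bond. The reacting atoms C2, C4, C5 and C8 make up a ring of four atoms at the saddle point.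

Now the reasoning from the structures alone. The forecaster reasoned that the reactant draws stabilisation from two alkenes conjugated with the carbonyl group. It reasoned that the product gives up part of this conjugation (a mistake, since all of it is lost) and puts a carbonyl group into a small ring. The product was therefore expected to lie high above the reactant, and the barrier was expected to exceed that of a simple ring closure. The forecaster pictured the alkenyl group bridging C4 and C2 at the saddle point, so the C2-C5 distance should be stretched beyond that of a normal bond. The forecaster thought that the methyl groups on C2 and C5 would help this bridged arrangement somewhat. It argued that an energetically costly product should give a late transition state, with C4-C8 approaching a bond.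

We turn to the geometry at the saddle point, where the calculation gives lengths of 1.61 Å for C4-C8 and 2.10 Å for C2-C5 and 1.63 Å for C4-C5 at the transition state. For the electronic side we need a convention: by bond order is meant the Wiberg bond order in the IAO basis, by charge the IAO charge, at B3LYP-D3(BJ)/def2-SVP on the data set's geometries. On the ring-closing bond, C4-C8 has made 76% of its change in bond order at the transition state. On the bond to the migrating group, C2-C5 has made 31% of its change in bond order, and on the bond it gives up, C4-C5 has made 28% of its change in bond order. The former double bond shows a bond order of 1.10 for C2-C8. For the average over the set, the three forming and breaking bonds have made 45% of their change in bond order on average, and the calculation gives a synchronicity of 0.65 at the transition state.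

Next we ask how high the saddle point stands. A word on conventions: unless something else is named, an energy here is an electronic energy at B3LYP-D3/TZVP in the gas phase, and a barrier is counted from the reactant as the data set optimised it on its own. The RGD1 data set reports no path followed from this saddle point at a DFT level; it assigned the saddle point to this reaction with a trained classifier; the energies, at B3LYP-D3/TZVP, are the set's own, and the bond orders and charges are ours, at B3LYP-D3(BJ)/def2-SVP on the set's geometries. The calculation gives a 97.7 kcal/mol barrier in electronic energy at B3LYP-D3/TZVP in the gas phase (above the reactant as the data set optimised it on its own). Between the two sides it gives a 27.5 kcal/mol reaction energy in electronic energy at B3LYP-D3/TZVP in the gas phase (between the molecules of the two sides, each as the data set optimised it on its own). For the way back we have a reverse barrier in electronic energy at B3LYP-D3/TZVP in the gas phase (above the product as the data set optimised it on its own) that comes to 70.2 kcal/mol.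

That leaves the verdicts, item by item. On the height: the blind forecast of 48.0 kcal/mol for the barrier in electronic energy at B3LYP-D3/TZVP in the gas phase (above the reactant as the data set optimised it on its own) was 49.7 kcal/mol too low. On the ring-closing distance: the blind forecast of 2.05 Å for C4-C8 at the transition state was 0.44 Å too long. On the distance to the migrating carbon: the forecast of 2.05 Å for C2-C5 was 0.05 Å too short, which counts as a hit. On the position of the saddle point: the blind forecast that the transition state would be late does not hold: this is a central transition state.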